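What could the forecaster see, and what could it not? It had the drawn structures and the list of bonds that change; no number of the calculation reached it. So the drawing comes first, and the drawing is this: `COC(=O)[C:7](S(C)(=O)=O)=[N+:2]=[N-:3].CO[C:1]#[CH:8]>>COC(=O)[C@:7]1(S(C)(=O)=O)[N:2]=[N:3][C:1](OC)=[CH:8]1`. The step drawn here, read from left to right, is a 1,3-dipolar cycloaddition of a diazo compound to an alkyne. Partner A is `COC(=O)[C:7](=[N+:2]=[N-:3])S(C)(=O)=O`, which bears N2, N3 and C7, and partner B is `[CH:8]#[C:1]OC`, which bears C1 and C8.

What can be read off without any computing? C7 carries the ester group, the methylsulfonyl group and the chain of N2 and N3, with N3 at its free end. C1 carries the methoxy group, and C8 carries a hydrogen. The new bonds are C7-C8 and N3-C1, and they close a ring of five atoms. C7-N2 drops to a single bond, and C8-C1 drops from a triple to a double bond. Everything beyond that has to be inferred, and the inference deserves to be stated before it is tested.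

The forecaster reasoned that the ester and methylsulfonyl groups would drain density from C7, and so mistook it for the electrophilic end, which in a diazo compound is the terminal nitrogen, here N3. It reasoned that the oxygen lone pair on the methoxy group would push density onto C8. On those premises, C8 should attack C7 as the leading interaction, and N3-C1 should trail behind it. The forecaster expected a partly formed C7-C8 contact and a clearly longer N3-C1 distance at the transition state. It argued that the step should release a great deal of energy as sigma bonds replace pi bonds, and that the transition state should therefore lie early. The forecaster judged the frontier orbital match between the partners to be good, and it expected a modest electronic barrier. It also expected the loss of freedom on meeting to add an entropic cost to the free energy barrier.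

Each of those claims needs its own test, and the geometry comes before any energy. Is there a saddle point that joins the two sides directly? The calculation locates one with a single imaginary frequency of 485i cm-1, and the path runs in one stage. How is the motion across it shared out? Of the stretching of the two forming bonds in the imaginary mode, C7-C8 makes up 55%.

What are the actual distances at that saddle point? The optimised structure has C7-C8 at 2.21 Å at the transition state. The forecast of 2.30 Å for C7-C8 was 0.09 Å too long, which counts as a hit. For the other forming bond, the structure has N3-C1 at 2.35 Å. The forecast of 2.75 Å for N3-C1 was 0.40 Å too long.

A distance means little without a scale, so what do the finished bonds measure? The path ends with C7-C8 at 1.47 Å at the product end of the path and N3-C1 at 1.43 Å.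

Distances also leave the electrons out of account, and a second measure is needed. The bond orders are of Wiberg's kind, in the IAO basis and the charges are IAO charges, at B3LYP-D3(BJ)/def2-SVP. The saddle point carries a C7-C8 bond order of 0.31 at the transition state and an N3-C1 bond order of 0.25. The bonds of the old framework stand at a C7-N2 bond order of 1.26, a C8-C1 bond order of 2.39 and an N2-N3 bond order of 2.29.

How far along does that place each new bond? C7-C8 stands at 29% of its change in bond order, and N3-C1 stands at 23% of its change in bond order. The two forming bonds have made 26% of their change in bond order on average, with a synchronicity of 0.88 at the transition state. The blind forecast that the transition state would be early holds: the transition state is early.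

That leaves the energies, and they need a stated convention. The level is ωB97M-V/def2-TZVP//B3LYP-D3(BJ)/def2-SVP in the gas phase and the energies are given in free energy (low modes after Grimme, 1 atm), unless something else is named; a barrier is counted from the separated molecules. Where do the two sides of the step stand relative to each other? The calculation arrives at a reaction energy in free energy (low modes after Grimme, 1 atm) between the separate, relaxed molecules of the two sides at ωB97M-V/def2-TZVP//B3LYP-D3(BJ)/def2-SVP in the gas phase that comes to -40.8 kcal/mol.

What do the orbitals of the separate partners offer? The gap from the HOMO of partner A to the LUMO of partner B at B3LYP-D3(BJ)/def2-SVP, 8.8 eV, is larger than the gap from the HOMO of partner B to the LUMO of partner A at B3LYP-D3(BJ)/def2-SVP, 3.9 eV.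

What does reaching the saddle point cost in electronic terms, and what comes back? The 20.5 kcal/mol of electronic energy to distort partner A, the 12.3 kcal/mol of electronic energy to distort partner B and the electronic interaction energy of -17.3 kcal/mol between them add up to the barrier of 15.5 kcal/mol in electronic energy above the separated molecules at B3LYP-D3(BJ)/def2-SVP in the gas phase.

Does a surrounding medium alter that electronic figure? Going from the gas phase to the SMD (solvation model based on density) continuum model of acetonitrile at B3LYP-D3(BJ)/def2-SVP, in electronic energy, raises the barrier, counted from the separated molecules, by 1.5 kcal/mol. Going from the gas phase to the SMD (solvation model based on density) continuum model of toluene at B3LYP-D3(BJ)/def2-SVP, in electronic energy, moves the barrier, counted from the separated molecules, by 0.2 kcal/mol, which counts as about the same.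

One question remains: how high is the barrier in free energy, and how much does the answer depend on the method? Turning to free energy, keeping the structures of the saddle point and of the minima on both sides as B3LYP-D3(BJ)/def2-SVP gave them, the barrier in free energy (low modes after Grimme, 1 atm) above the separated molecules in the gas phase is 29.3 kcal/mol at B3LYP-D3(BJ)/def2-SVP, 28.3 kcal/mol at B3LYP-D3(BJ)/6-31G(d), 29.6 kcal/mol at PBE0-D3(BJ)/def2-SVP, 33.5 kcal/mol at PBE0-D3(BJ)/def2-TZVP and 36.0 kcal/mol at ωB97M-V/def2-TZVP. The blind forecast of 22.0 kcal/mol for the barrier in free energy (low modes after Grimme, 1 atm) above the separated molecules at ωB97M-V/def2-TZVP//B3LYP-D3(BJ)/def2-SVP in the gas phase was 14.0 kcal/mol too low.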